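How high is the barrier for this azide and this alkene, and how far does the number differ from level to level?

Begin with the ring of atoms in which the bonds change, and read it off the step as drawn: `C=C[N:3]=[N+:9]=[N-:7].CC(C)/[CH:1]=[CH:4]\C>>C=C[N:3]1[N:9]=[N:7][C@H:1](C(C)C)[C@@H:4]1C`. As drawn, from left to right, this step is a 1,3-dipolar cycloaddition of an azide to an alkene. At the saddle point the reacting atoms form a ring of five atoms: N3, N9 and N7 of the azide chain, with C1 and C4 of the alkene. Now walk round those atoms on the drawing. N3 carries the vinyl group, C1 the isopropyl group and C4 the methyl group. Two bonds form, N3-C4 and N7-C1. C4-C1 drops to a single bond, and N3-N9 drops to a single bond. On the left, N9 carries a formal positive charge and N7 a formal negative charge; the product as drawn carries no formal charges. The vinyl group on N3 stands unchanged on both sides.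

The calculation located the saddle point and the minima on both sides at B3LYP-D3(BJ)/def2-SVP, and every other level here is a single point on those geometries. Two things are open. How high is the saddle point at the level of the geometry? And what do the other levels give for the barrier and the reaction energy?

One convention comes before any number: unless the sentence names something else, read every energy as electronic energy at B3LYP-D3(BJ)/def2-SVP in the gas phase and every barrier as measured from the separated molecules. The calculation finds a barrier of 14.2 kcal/mol at B3LYP-D3(BJ)/def2-SVP in the gas phase, in electronic energy, above the separated molecules. For the step from left to right it gives a -31.2 kcal/mol reaction energy at B3LYP-D3(BJ)/def2-SVP in the gas phase, in electronic energy, between the separate, relaxed molecules of the two sides.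

Next comes M06-2X/6-31G(d), with a functional and a basis set of its own. Its single points yield a barrier of 18.1 kcal/mol at M06-2X/6-31G(d)//B3LYP-D3(BJ)/def2-SVP in the gas phase, in electronic energy, above the separated molecules. For the two sides of the step they yield a -39.0 kcal/mol reaction energy at M06-2X/6-31G(d)//B3LYP-D3(BJ)/def2-SVP in the gas phase, in electronic energy, between the separate, relaxed molecules of the two sides. In electronic energy in the gas phase, the change from B3LYP-D3(BJ)/def2-SVP to M06-2X/6-31G(d)//B3LYP-D3(BJ)/def2-SVP raises the barrier, counted from the separated molecules, by 3.9 kcal/mol.

Then comes PBE0-D3(BJ)/def2-TZVP, again as single points on the same geometries. Here the saddle point stands at a barrier of 17.9 kcal/mol at PBE0-D3(BJ)/def2-TZVP//B3LYP-D3(BJ)/def2-SVP in the gas phase, in electronic energy, above the separated molecules. The two sides of the step are separated by a -33.9 kcal/mol reaction energy at PBE0-D3(BJ)/def2-TZVP//B3LYP-D3(BJ)/def2-SVP in the gas phase, in electronic energy, between the separate, relaxed molecules of the two sides. In electronic energy in the gas phase, the change from B3LYP-D3(BJ)/def2-SVP to PBE0-D3(BJ)/def2-TZVP//B3LYP-D3(BJ)/def2-SVP raises the barrier, counted from the separated molecules, by 3.7 kcal/mol.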